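Start from what is drawn. The azide `COC(=O)[N:6]=[N+:9]=[N-:8]` has its ester group on N6. N9 is the central nitrogen, with the formal plus charge, and N8 is the terminal nitrogen, with the formal minus charge and no substituent. The alkene `C[C:7](C)=[CH:2]C1CC1` has its double bond between C7 and C2. C7 carries two methyl groups, and C2 carries one hydrogen and a cyclopropyl ring. Each partner therefore has two unlike ends: a nitrogen with an ester group and a bare nitrogen on one side, a carbon with two methyls and a carbon with a cyclopropyl ring on the other.

There are two ways to line these ends up. In the path called methyl-bearing carbon at terminal nitrogen, drawn as `COC(=O)[N:6]=[N+:9]=[N-:8].C[C:7](C)=[CH:2]C1CC1>>COC(=O)[N:6]1[N:9]=[N:8][C:7](C)(C)[C@H:2]1C1CC1`, N6-C2 and N8-C7 form, and the product is `COC(=O)N1N=NC(C)(C)[C@H]1C1CC1`. In the path called methyl-bearing carbon at substituted nitrogen, drawn as `COC(=O)[N:6]=[N+:9]=[N-:8].C[C:7](C)=[CH:2]C1CC1>>COC(=O)[N:6]1[N:9]=[N:8][C@H:2](C2CC2)[C:7]1(C)C`, N6-C7 and N8-C2 form, and the product is `COC(=O)[N:6]1[N:9]=[N:8][C@H:2](C2CC2)[C:7]1(C)C`. Each product ring has five members: three nitrogens in a row, then two carbons. On both paths the double bond of the alkene drops to a single bond, and N6-N9 drops to a single bond too.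

From the structures the forecaster reasoned that the ester group would make the azide an electron-poor partner for an electron-rich alkene. It reasoned, mistakenly, that N6 would act as the electrophilic end and that N8 would act as the nucleophilic end; in an azide the substituted nitrogen is the nucleophilic end and the terminal nitrogen the electrophilic one. The forecaster thought that C7 would be the carbon best able to carry positive charge, which would leave C2 to reach toward the supposedly electrophilic nitrogen, N6. The cyclopropyl group should stabilise charge at C2 as well, but the forecaster judged that it would be unable to overturn the two methyl groups on C7. The forecaster argued that a bond from C7 to N6 would push the two methyls against the ester group, whereas the cyclopropyl group on C2 could rotate away in the other path. The forecaster expected that the methyl-bearing carbon at terminal nitrogen path would have the lower barrier.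

Unless something else is named, barriers are counted from the separated molecules and given in electronic energy, in the gas phase, at ωB97M-V/def2-TZVP//B3LYP-D3(BJ)/def2-SVP. On the barriers themselves, the blind forecast that the methyl-bearing carbon at terminal nitrogen path would have the lower barrier does not hold: the barrier in electronic energy above the separated molecules at ωB97M-V/def2-TZVP//B3LYP-D3(BJ)/def2-SVP in the gas phase on the methyl-bearing carbon at terminal nitrogen path, 20.4 kcal/mol, and that on the methyl-bearing carbon at substituted nitrogen path, 20.2 kcal/mol, are about the same.

Now the two saddle points, one path at a time. At each of them the reacting atoms form a ring of five atoms. Take the path that joins C7 to N8 and C2 to N6. The optimised structure has 2.27 Å for N6-C2 and 2.09 Å for N8-C7 at the transition state of the methyl-bearing carbon at terminal nitrogen path. By bond order is meant the Wiberg bond order in the IAO basis, at B3LYP-D3(BJ)/def2-SVP. Bond by bond along this path, N6-C2 stands at 27% of its change in bond order at the transition state of the methyl-bearing carbon at terminal nitrogen path, and N8-C7 stands at 39% of its change in bond order.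

The other path joins C7 to N6 and C2 to N8. In the calculation its saddle point comes with 2.24 Å for N6-C7 and 2.16 Å for N8-C2 at the transition state of the methyl-bearing carbon at substituted nitrogen path. Here N6-C7 stands at 26% of its change in bond order, and N8-C2 stands at 35% of its change in bond order.

Where do the two saddle points sit along their paths? The transition state is early in both paths.

Now the two barriers side by side. The barrier in electronic energy above the separated molecules at ωB97M-V/def2-TZVP//B3LYP-D3(BJ)/def2-SVP in the gas phase of the methyl-bearing carbon at substituted nitrogen path and that of the methyl-bearing carbon at terminal nitrogen path lie 0.2 kcal/mol apart, which counts as about the same. The methyl-bearing carbon at substituted nitrogen path and the methyl-bearing carbon at terminal nitrogen path lie too close to name a winner.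

Next come the two ring products. For these, the reaction energy in electronic energy between the separate, relaxed molecules of the two sides at ωB97M-V/def2-TZVP//B3LYP-D3(BJ)/def2-SVP in the gas phase on the methyl-bearing carbon at terminal nitrogen path, -33.8 kcal/mol, and that on the methyl-bearing carbon at substituted nitrogen path, -33.1 kcal/mol, are about the same.

The barrier in electronic energy above the separated molecules at B3LYP-D3(BJ)/def2-SVP in the gas phase on the methyl-bearing carbon at terminal nitrogen path, 12.6 kcal/mol, and that on the methyl-bearing carbon at substituted nitrogen path, 12.7 kcal/mol, are about the same.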